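Which bonds does this step make and break, and between which labelled atoms? In `Fc1cccc(/[CH:9]=[CH:2]\[CH2:1][N:7]=[N+:4]=[N-:8])c1>>Fc1cccc([C@@H:9]([N:8]=[N+:4]=[N-:7])[CH:2]=[CH2:1])c1`, the left side carries an azide group on C1 and a phenyl ring on C9, with C2 between them, and the ring bears fluorine meta to its link to C9. The step drawn here, read from left to right, is a [3,3]-sigmatropic shift of an allylic azide (Winstein rearrangement). The reactant is built on a three-carbon chain. C1 is a methylene carbon bonded to N7 and C2, while C2 and C9 each bear one hydrogen and share a double bond, drawn cis, with C1 and the ring as its substituents. Its azide runs from N7, the atom bonded to carbon, through N4, with a formal positive charge, to the end atom N8, with a formal negative charge. The product is an isomer of the reactant. C9 carries four different groups, namely hydrogen, the ring, C2 and N8, and is a stereocentre drawn as one configuration. C2 and C1 make up a vinyl group, with C1 as its methylene end. In this azide N8 is the atom bonded to carbon, and N7 is the end atom with the formal negative charge. N8-C9 forms, a new bond. N7-C1 breaks, and that bond is gone. C1-C2 rises to a double bond. C2-C9 drops to a single bond.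

All energies are electronic energies in the gas phase; a reaction energy is the difference between the reactant and the product, each at its lowest located minimum; the geometries come from B3LYP-D3(BJ)/def2-SVP and stay the same at both levels. The reaction energy of this step is 1.0 kcal/mol at M06-2X/def2-TZVP, 0.2 kcal/mol at ωB97M-V/def2-TZVP; that is a shift of -0.8 kcal/mol. Within the class, over 108 counted steps, the median shift is -0.7 kcal/mol and eight of ten fall between -1.0 kcal/mol and -0.1 kcal/mol; among those counted, this step lies inside that span. For a further step of this class, the class's rule gives that step's reaction energy at ωB97M-V/def2-TZVP as the one at M06-2X/def2-TZVP less 0.7 kcal/mol, give or take 0.6 kcal/mol, that span's farthest reach from its median; the margin is on the shift between the two levels alone, not on how accurate either level is. On this step: 1.0 kcal/mol less 0.7 kcal/mol gives 0.3 kcal/mol, where ωB97M-V/def2-TZVP gives 0.2 kcal/mol, a gap of 0.1 kcal/mol, inside the margin.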